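As drawn in `COC(=O)C[C:3]#[N+:8][S-:5].c1coc([C:2]#[CH:7])n1>>COC(=O)C[c:3]1[n:8][s:5][c:2](-c2ncco2)[cH:7]1`, a methylene carrying a methyl ester stands on C3, an oxazole ring stands on C2 through the ring carbon between its oxygen and its nitrogen, and C7 carries a hydrogen. As drawn, from left to right, this step is a 1,3-dipolar cycloaddition of a nitrile sulfide to an alkyne. The left side holds two molecules. The nitrile sulfide is `COC(=O)C[C:3]#[N+:8][S-:5]`: C3 is triple-bonded to N8, N8 carries a formal positive charge, and S5, bonded to N8 alone, carries a formal negative charge. The methylene joins C3 to the carbonyl carbon of the ester, whose other oxygen bears the methyl group. The alkyne is `[CH:7]#[C:2]c1ncco1`: C2 and C7 are joined by a triple bond, and C7 is its open end. The oxazole attached to C2 has five ring atoms: one oxygen, one nitrogen and three carbons. The right side is one molecule, `COC(=O)C[c:3]1[cH:7][c:2](-c2ncco2)[s:5][n:8]1`, an isothiazole whose five ring atoms run C3, N8, S5, C2, C7 and back to C3. Two bonds form: C3-C7 joins the old nitrile carbon to the hydrogen-bearing alkyne carbon, and S5-C2 joins the sulfur to the alkyne carbon that holds the oxazole. No pair of bonded atoms comes apart. C3-N8 is drawn as a triple bond on the left and as a ring bond on the right, and C7-C2 is drawn the same way. The formal charges on N8 and S5 are absent from the product as drawn. The new ring has the oxazole on C2, beside S5, and the ester-bearing methylene on C3, beside N8. The energies are electronic, in the gas phase; the geometries come from B3LYP-D3(BJ)/def2-SVP and stay the same at both levels; a reaction energy is the difference between the separate, relaxed molecules of the two sides. At M06-2X/def2-TZVP this step's reaction energy is -87.2 kcal/mol; at ωB97M-V/def2-TZVP it is -93.3 kcal/mol; the shift is -6.1 kcal/mol. Over 396 counted steps of this class, the same change of level shifts the reaction energy by -6.8 kcal/mol in the median, by -7.8 kcal/mol to -5.9 kcal/mol in eight of ten; this step is among those counted and lies inside that span. On a further step of the class, the class's rule gives its reaction energy at ωB97M-V/def2-TZVP as the one at M06-2X/def2-TZVP less 6.8 kcal/mol; the margin is 1.0 kcal/mol, that span's farthest reach from its median; it is the shift's spread that the margin measures: how near either level comes to the true value is another matter. Applied to this step, the rule turns -87.2 kcal/mol into -94.0 kcal/mol (less 6.8 kcal/mol); the calculation at ωB97M-V/def2-TZVP has -93.3 kcal/mol; 0.7 kcal/mol apart, inside the margin.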